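Two bonds have to be made and two have to be broken in `C=[C:6](C)[CH:3](C)[OH:1].[H]/[N:8]=[CH:5]\N>>C[CH:3]=[O:1].C=[C:6](C)[CH:5](N)[NH2:8]`: C6-C5 and H1-N8 form, C3-C6 and O1-H1 break. What has to be known next is where these atoms sit. O1 is the alcohol oxygen, it carries H1, and it stands on C3. C3 also bears a methyl group and is joined to C6. C6 is an alkene carbon with a methyl group and a methylene end. In the partner, N8 carries its own hydrogen and is double-bonded to C5, and C5 bears an amino group. Two further bonds are touched: C3-O1 rises to a double bond and C5-N8 drops to a single bond. Read off the drawing, the products are `C[CH:3]=[O:1]`, which keeps C3 and O1, and `C=[C:6](C)[CH:5](N)[NH2:8]`, in which C6 stands on C5 and the former H1 stands on N8. At the transition state the reacting atoms form a ring of six atoms: O1, H1, N8, C5, C6 and C3.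

The drawing leaves three things open. Do the four bonds change together or one after the other? Where along the path does the transition state lie? How high does it stand?

Before any of these can be answered, the terms have to be fixed. Unless something else is named, an energy here is an electronic energy at B3LYP-D3(BJ)/def2-SVP in the gas phase, and a barrier is counted from the complex of the two partners. By bond order is meant the Wiberg bond order in the IAO basis, by charge the IAO charge.

What has to be looked at in the molecule is the span from O1 to N8 across H1 and the span from C3 to C5 across C6. The four changing bonds are the ones to read, each with its length and bond order. At 2% of the stretch of the path in which the bonds change the electronic energy at B3LYP-D3(BJ)/def2-SVP in the gas phase is 13.4 kcal/mol above the complex of the two partners, with C6-C5 at 2.62 Å (bond order 0.02), H1-N8 at 1.62 Å (0.18), C3-C6 at 1.58 Å (0.94), O1-H1 at 1.00 Å (0.70).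

The next thing to ask is the sequence. Which bonds move ahead of which? Along the path O1-H1 changes before C6-C5, and along the path H1-N8 changes before C6-C5. The two bonds at H1 have their own answer: along the path O1-H1 and H1-N8 change together. How is this spaced along the path? For the two bonds at H1, O1-H1 reaches half of its change at 34% of the stretch of the path in which the bonds change, and H1-N8 reaches half of its change at 35% of that stretch. For the two bonds at C6, C3-C6 reaches half of its change at 49% of that stretch, and C6-C5 reaches half of its change at 61% of that stretch. Does the path then fall into separate stages, or is there a single one? The path runs in one stage.

The next thing to look at is the top of the path, with the same four bonds in view. At 53% of the stretch of the path in which the bonds change the electronic energy at B3LYP-D3(BJ)/def2-SVP in the gas phase is 56.7 kcal/mol above the complex of the two partners, with C6-C5 at 2.18 Å (bond order 0.35), H1-N8 at 1.07 Å (0.72), C3-C6 at 2.08 Å (0.43), O1-H1 at 1.56 Å (0.17). At 53% of that stretch the path is not yet at its end: the energy there lies 43.7 kcal/mol above the minimum at the product end of the path. Next comes a reaction energy in electronic energy between the minima at the two ends of the path at B3LYP-D3(BJ)/def2-SVP in the gas phase that comes to 13.0 kcal/mol.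

How high is the barrier, and can one method be trusted with that height? The calculation gives a 56.7 kcal/mol barrier in electronic energy above the complex of the two partners at B3LYP-D3(BJ)/def2-SVP in the gas phase. Beside it stands a 63.8 kcal/mol barrier in electronic energy above the complex of the two partners at ωB97M-V/def2-TZVP//B3LYP-D3(BJ)/def2-SVP in the gas phase.

Which bonds have come further at the transition state? At the transition state, O1-H1 is further along than C6-C5, and H1-N8 is further along than C6-C5 at the transition state. At the transition state, C3-C6 is less advanced than O1-H1, and at the transition state, H1-N8 is further along than C3-C6. O1-H1 and H1-N8 are about equally far along at the transition state.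

Where, then, does the transition state lie? The transition state comes at 53% of the stretch of the path in which the bonds change, and judged by how far the bond changes have come, the transition state is late.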